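`CC[CH:8]=[C:7]=O.Fc1cc(F)cc([CH:2]=[O:4])c1`

On the reacting carbon C8 of ethylketene, `CC[CH:8]=[C:7]=O`, sit an ethyl group and one hydrogen atom. Its neighbour C7 is the middle atom of the chain formed by C8, C7 and the terminal oxygen, doubly bonded on both sides and bearing no further substituent. The partner is an aromatic aldehyde, `Fc1cc(F)cc([CH:2]=[O:4])c1`. Its carbonyl carbon C2 carries one hydrogen atom and a phenyl ring and is doubly bonded to the carbonyl oxygen O4. That phenyl ring has two fluorine atoms, each meta to the ring carbon attached to C2, while its two ortho positions and its para position hold hydrogen atoms.

In the reaction `CC[CH:8]=[C:7]=O.Fc1cc(F)cc([CH:2]=[O:4])c1>>CC[C@@H:8]1[C:7](=O)[O:4][C@@H:2]1c1cc(F)cc(F)c1`, the two molecules join at two places. C8-C2 forms, linking the ethyl-bearing carbon to the aryl-bearing carbon, and C7-O4 forms, linking the middle carbon of ethylketene to the aldehyde oxygen. In the same step, C8-C7 drops to a single bond and C2-O4 drops to a single bond.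

The product, `CC[C@@H:8]1[C:7](=O)[O:4][C@@H:2]1c1cc(F)cc(F)c1`, holds a four-membered ring of three carbon atoms and one oxygen atom. Going round it, the sequence is C8, C7, O4, C2 and back to C8. C7 keeps its terminal oxygen as a carbonyl group, so C7 and O4 make up the ester group of the ring. The ethyl group stays on C8, now a ring carbon with one hydrogen atom, and the difluorophenyl ring stays on C2, also with one hydrogen atom. The two substituents therefore stand on adjacent ring carbons, and C8 and C2 are both stereocentres, each drawn with a defined configuration. The product holds every atom of both reactants.

40 reactions that we have computed ourselves make up a card of this reaction's class: each, as drawn, a [2+2] cycloaddition of a ketene with a carbonyl compound to a beta-lactone, each with a path that joins its two ends; all of them pair a monosubstituted ketene with an aromatic aldehyde. The level is ωB97M-V/def2-TZVP//B3LYP-D3(BJ)/def2-SVP in the gas phase, the energies are electronic, and a barrier counts from the separated molecules. The card's median barrier is 19.0 kcal/mol, and eight of ten of its barriers lie between 12.4 kcal/mol and 24.0 kcal/mol. How far such an estimate carries, the members show: left out in turn and given the median of the others, they are missed by 3.7 kcal/mol on the mean; for 30% of them the estimate lies within two kcal/mol. This reaction's own estimate, made without it, is 19.0 kcal/mol. Its calculated barrier is 24.0 kcal/mol. That lies at the upper edge of the span of the card's middle eight tenths. At 5.0 kcal/mol too low, the estimate's miss is larger than the card's mean error of 3.7 kcal/mol. At the saddle point, for C8-C2 the card's middle eight tenths run from 2.45 Å to 2.60 Å, the card's estimate is 2.55 Å, the calculated length 2.40 Å; for C7-O4 the card's middle eight tenths run from 1.62 Å to 1.78 Å, the card's estimate is 1.70 Å, the calculated length 1.74 Å. By how far its bonds have changed, this is an early transition state.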